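What happens to the atoms and bonds in the step `O=C(C[N+:2]([B-:9](F)(F)[CH2:4][CH:6]=[CH2:7])=[CH2:5])C(F)(F)F>>O=C(C[N:2]([B:9](F)F)[CH2:5][CH2:7][CH:6]=[CH2:4])C(F)(F)F`, and what reaction energy does the calculation give for it? The reacting atoms form a ring of six, a chair at the transition state, that runs B9, C4, C6, C7, C5, N2 and closes through the link from N2 back to B9. The step drawn here, read from left to right, is a transfer of the allyl group from boron to the imine carbon within the adduct of an allylborane with an imine, over a ring of six, giving an aminoborane. The left side is `[CH2:7]=[CH:6][CH2:4][B-:9](F)(F)[N+:2](=[CH2:5])CC(=O)C(F)(F)F`, one molecule with a formal plus charge on N2 and a formal minus charge on B9. In it, C5 is a methylene end doubly bonded to N2, and C7 is the methylene end of the allyl group, whose chain runs from C4 through C6 to C7. Two fluorines stand on B9. N2 bears a methylene carrying a trifluoroacetyl group, a ketone with the trifluoromethyl group on its carbonyl carbon. The right side is the aminoborane `[CH2:4]=[CH:6][CH2:7][CH2:5][N:2](CC(=O)C(F)(F)F)[B:9](F)F`, again one molecule, now with no formal charge on N2 or B9. The new bond on the product side is C7-C5, which joins the imine carbon to the far end of the allyl group. Gone is C4-B9, the bond that held the allyl group on boron. N2-C5 drops to a single bond, and C7-C6 drops to a single bond too. C6-C4 rises to a double bond, which makes C4 the methylene end of a four-carbon chain on N2.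
Each reaction energy is the difference between the reactant and the product, each at its lowest located minimum: what the product side has, less what the reactant side has; a single level serves throughout, B3LYP-D3(BJ)/def2-SVP in the gas phase, for geometries and harmonic frequencies too; in this class one molecule becomes another; free energies are for ideal gases at 298.15 K, each species at 1 atm; the entropy term of a correction is minus that temperature times the change of entropy, so a loss of entropy gives it a plus sign. A correction of +2.7 kcal/mol leads from this step's reaction energy of -28.4 kcal/mol in electronic energy to -25.7 kcal/mol in free energy. The entropy term, taken alone, is +0.9 kcal/mol: the number of molecules does not change, so translation stays and most of rotation too; what is left of the correction, +1.8 kcal/mol, is zero-point energy and thermal enthalpy. For the 17,607 computed steps of whatever class in which one molecule becomes another, the largest with 26 non-hydrogen atoms, the median correction is +0.1 kcal/mol, four in five from -1.6 kcal/mol to +3.1 kcal/mol; a step of an unknown class can go by the rule by the count of molecules: its electronic reaction energy alone, with a margin of 3.0 kcal/mol. The 192 steps counted for this class have their median correction at +1.5 kcal/mol, and four in five of the corrections lie between +0.5 kcal/mol and +2.6 kcal/mol; the step told here stands over that range. On a further step of the class the estimate of the reaction energy in free energy is its electronic reaction energy plus 1.5 kcal/mol, with a margin of 1.1 kcal/mol, that range's farthest reach from its median, which covers at least four in five of the counted steps; the margins told here describe the correction's spread, not the reaction energy's accuracy; this class's margin exceeds half of its median correction (1.1 kcal/mol against 1.5 kcal/mol): four in five counted steps are corrected the same way, by anything from +0.5 kcal/mol to +2.6 kcal/mol, so the class's rule gives the sign rather than the amount. On this step the rule by the count of molecules adds nothing: -28.4 kcal/mol against -25.7 kcal/mol computed, 2.7 kcal/mol apart, inside the count's margin of 3.0 kcal/mol. The class's rule on this step: -28.4 kcal/mol plus 1.5 kcal/mol gives -26.9 kcal/mol, which lies 1.2 kcal/mol from the computed -25.7 kcal/mol, outside the class's margin of 1.1 kcal/mol; on this step the class's rule is the closer of the two.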